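Consider the fragmentation `C[CH:8]([CH:9]=O)[C:5](O)(O)[OH:3]>>C[CH:8]=[C:5](O)O.O=[CH:9][OH:3]`. How high is the barrier above the reactant, and how long are C9-O3, C8-C9 and C5-O3 at the transition state? The energies are electronic energies at B3LYP-D3/TZVP in the gas phase, each side as the set optimised it, each molecule on its own: the energies and the saddle point come from the RGD1 data set, which assigned the saddle point to this reaction with a trained classifier and reports no path followed from it at a DFT level. Ours are the bond orders (Wiberg, IAO basis) and the IAO charges, at B3LYP-D3(BJ)/def2-SVP on the set's geometries.

Which bonds change? In the reactant C5 carries three hydroxyl groups and is bonded to C8, which bears a methyl group and the formyl carbon C9. In the products O3 sits on C9, giving `O=[CH:9][OH:3]`, and C5 and C8 are joined by a double bond in `C[CH:8]=[C:5](O)O`. So C9-O3 forms, while C8-C9 breaks and C5-O3 breaks.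

What kind of transition state is this? The reacting atoms C5, O3, C9 and C8 form a ring of four atoms.

What would one expect from the structures alone? The forecaster reasoned that a four-membered arrangement gives poor orbital overlap, so that the barrier should be high. It reasoned that the two remaining hydroxyl groups on C5 would stabilise positive charge developing there, and that the electrophilic formyl carbon would readily accept the lone pair of O3. The forecaster expected C5-O3 to be strongly stretched for that reason. It thought C8-C9 should be stretched as well, though somewhat less in relative terms, since the acyl carbon would be handed over as O3 attacks.

How high is the climb? The calculation finds a 45.9 kcal/mol barrier above the reactant. The blind forecast of 58.0 kcal/mol for the barrier was 12.1 kcal/mol too high. Between the two sides lies a 15.3 kcal/mol reaction energy. For the back reaction this leaves a reverse barrier of 30.6 kcal/mol above the separate products.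

How long are the three bonds in the ring? The optimised saddle point has 1.67 Å for C9-O3 and 1.64 Å for C8-C9 and 2.13 Å for C5-O3 at the transition state. On the carbon-carbon bond, the forecast of 1.95 Å for C8-C9 was 0.31 Å too long. For the oxygen leaving C5: the forecast of 2.05 Å for C5-O3 was 0.08 Å too short, which counts as a hit.

How far has each bond changed? In bond order, C5-O3 stands at 77% of its change in bond order, and C9-O3 stands at 53% of its change in bond order. Beside these, C8-C9 stands at 20% of its change in bond order.

The answer: a barrier of 45.9 kcal/mol above the reactant at B3LYP-D3/TZVP; C9-O3 at 1.67 Å and C8-C9 at 1.64 Å and C5-O3 at 2.13 Å at the transition state.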